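I take the step as drawn: `O=C(C(F)(F)F)[C:7]#[N+:8][S-:5].FC(F)(F)[N:1]=[CH2:2]>>O=C(C(F)(F)F)[C:7]1=[N:8][S:5][CH2:2][N:1]1C(F)(F)F`. I start with the bonds. C7-N1 has to form. S5-C2 has to form. No bond has to break outright. N1-C2 drops to a single bond. C7-N8 is drawn triple on the left and double on the right. The formal charges on N8 and S5 are gone in the product. The product holds a five-membered ring, with a trifluoromethyl group on N1 and a trifluoroacetyl group on C7.

As drawn, from left to right, this step is a 1,3-dipolar cycloaddition of a nitrile sulfide to an imine.

Two questions stand open. How high is the saddle point between these two ends? And which number do I call the barrier? One saddle point can carry several.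

I fix the convention now: energies are given in electronic energy at ωB97M-V/def2-TZVP//B3LYP-D3(BJ)/def2-SVP in the gas phase and a barrier is counted from the separated molecules, unless something else is named. I begin with the bare electronic energy. The calculation gives a 2.2 kcal/mol barrier at ωB97M-V/def2-TZVP//B3LYP-D3(BJ)/def2-SVP in the gas phase, in electronic energy, above the separated molecules.

I add the zero-point term next. That brings me to a 3.0 kcal/mol barrier at ωB97M-V/def2-TZVP//B3LYP-D3(BJ)/def2-SVP in the gas phase, in electronic energy with zero-point energy, above the separated molecules. I check the same move at the geometry level. At B3LYP-D3(BJ)/def2-SVP in the gas phase, electronic energy with zero-point energy in place of electronic energy moves the barrier, counted from the separated molecules, by 0.8 kcal/mol: the two values count as about the same.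

Enthalpy is my next stop. The enthalpy of activation is the enthalpy of the transition state minus the enthalpy of the separated reactants. For this saddle point I write down a 2.6 kcal/mol barrier at ωB97M-V/def2-TZVP//B3LYP-D3(BJ)/def2-SVP in the gas phase, in enthalpy, above the separated molecules. The check comes straight after it. At B3LYP-D3(BJ)/def2-SVP in the gas phase, enthalpy in place of electronic energy moves the barrier, counted from the separated molecules, by 0.4 kcal/mol: the two values count as about the same.

Now I go to free energy, with harmonic modes. I arrive at a 16.1 kcal/mol barrier at ωB97M-V/def2-TZVP//B3LYP-D3(BJ)/def2-SVP in the gas phase, in free energy (harmonic, 1 atm), above the separated molecules. Again I check the move. At B3LYP-D3(BJ)/def2-SVP in the gas phase, free energy (harmonic, 1 atm) in place of electronic energy raises the barrier, counted from the separated molecules, by 13.9 kcal/mol.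

Then I change the treatment of the low modes. That leaves me with a 17.0 kcal/mol barrier at ωB97M-V/def2-TZVP//B3LYP-D3(BJ)/def2-SVP in the gas phase, in free energy (low modes after Grimme, 1 atm), above the separated molecules.

The standard state is the final switch. With harmonic modes I now hold a 14.2 kcal/mol barrier at ωB97M-V/def2-TZVP//B3LYP-D3(BJ)/def2-SVP in the gas phase, in free energy (harmonic, 1 M), above the separated molecules. With the low modes after Grimme I hold a 15.1 kcal/mol barrier at ωB97M-V/def2-TZVP//B3LYP-D3(BJ)/def2-SVP in the gas phase, in free energy (low modes after Grimme, 1 M), above the separated molecules.

I turn to where the step leads. The step has a -43.9 kcal/mol reaction energy at ωB97M-V/def2-TZVP//B3LYP-D3(BJ)/def2-SVP in the gas phase, in electronic energy, between the minima at the two ends of the path. The same step shows a -35.0 kcal/mol reaction energy at B3LYP-D3(BJ)/def2-SVP in the gas phase, in electronic energy, between the minima at the two ends of the path.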